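Look at which groups sit on the reacting atoms in `C1C[C:8](=[O+:7][O-:3])C1.COc1cccc([SH:9])c1>>COc1cccc([S:9][C:8]2([O:7][OH:3])CCC2)c1`. As drawn, from left to right, this step is an addition of the S-H bond of a single thiol molecule across a carbonyl oxide, computed in the gas phase.

What is the molecule on the left? It is a carbonyl oxide built on a four-membered carbon ring. C8 is the ring atom that bears the two oxygens, and its two ring neighbours are methylene carbons. C8 carries a double bond to O7, which has a formal positive charge, and O7 carries a single bond to O3, which has a formal negative charge.

And its partner? That is a thiol on a benzene ring: S9 stands directly on a ring carbon and holds H9. A methoxy group stands on the same ring, with one ring carbon between its position and that of S9.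

What stands on the right? One neutral molecule that contains all the atoms of both reactants. Which bonds are new? C8-S9 forms, and S9 now links the benzene ring to C8. O3-H9 is the other new bond. Which bond is gone? S9-H9 breaks, and H9 passes from S9 to O3. C8-O7 drops to a single bond, and O7 and O3 with H9 make up a hydroperoxide group on C8. What does C8 carry on the product side? It has four neighbours: S9, O7 and the two methylene carbons. The formal charges on O7 and O3 are gone.

Electronic energies in the gas phase are used throughout; a reaction energy is the difference between the separate, relaxed molecules of the two sides; the two levels differ in how the energy is computed, not in the structures: the geometries are those of B3LYP-D3(BJ)/def2-SVP. At B3LYP-D3(BJ)/def2-SVP this step's reaction energy is -50.4 kcal/mol; at B3LYP-D3(BJ)/def2-TZVP it is -44.5 kcal/mol, a shift of +5.9 kcal/mol. Among the 92 steps counted for this class, the shift has a median of +6.0 kcal/mol, eight of ten from +5.2 kcal/mol to +7.4 kcal/mol; this step, one of those counted, lies inside that span. With a further step of this class in hand, add 6.0 kcal/mol to its reaction energy at B3LYP-D3(BJ)/def2-SVP to estimate the one at B3LYP-D3(BJ)/def2-TZVP, usually to within 1.4 kcal/mol, that span's farthest reach from its median; the margin is on the shift between the two levels alone, not on how accurate either level is. Worked on this step, -50.4 kcal/mol plus 6.0 kcal/mol makes -44.4 kcal/mol; the value computed at B3LYP-D3(BJ)/def2-TZVP is -44.5 kcal/mol; the two values lie 0.1 kcal/mol apart, inside the margin; the rule aside, 5.9 kcal/mol separates the value at B3LYP-D3(BJ)/def2-SVP from the value at B3LYP-D3(BJ)/def2-TZVP.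

How often such an estimate holds was counted on some computed cases of the class; for further cases it may hold less often.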